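`CC(=O)c1ccc([C:9](=O)[O:1]/[CH:4]=[CH:3]\[C:6](C)=[O:2])cc1>>CC(=O)c1ccc([C:9](=O)[O:2]/[C:6](C)=[CH:3]\[CH:4]=[O:1])cc1`

`COC(=O)C[C:9](=O)[O:1]/[CH:4]=[CH:3]\[C:6](C)=[O:2]>>COC(=O)C[C:9](=O)[O:2]/[C:6](C)=[CH:3]\[CH:4]=[O:1]`

Read from left to right, both reactions drawn here are of one class: each is a 1,5-shift of an acyl group between the two oxygens of an enol ester of a 1,3-dicarbonyl compound.

Same in both: the chain O1, C4, C3, C6, O2 and the acyl carbon C9 sitting on O1. In each reactant C9 is a carbonyl carbon joined to O1, and O1 is joined to the vinyl carbon C4. C4 is double-bonded to C3, and C3 is joined to the ketone carbon C6, which carries a methyl group and the carbonyl oxygen O2. So each reactant is an enol ester at the C4 end with a ketone at the C6 end.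

For the 4-acetylphenyl member and the (methoxycarbonyl)methyl member alike, O2-C9 forms and O1-C9 breaks. In the chain, C6-C3 rises to a double bond and C4-O1 rises to a double bond, while O2-C6 drops to a single bond and C3-C4 drops to a single bond.

The one changed group sits directly on C9, the reacting carbon that passes from one oxygen to the other. In the 4-acetylphenyl member C9 bears a benzene ring with an acetyl group at the para position. In the (methoxycarbonyl)methyl member C9 bears a methylene carbon, and that methylene carries a methyl ester. The acetyl group and the methyl ester stay outside the drawn bond changes.

Each product keeps its group on C9, with C9 now on O2. C6 carries the methyl group and O2 as the enol ester end, and C4 with O1 is an aldehyde.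

A gap is called only where it is larger than 1.0 kcal/mol; the level and the medium stay the same throughout: B3LYP-D3(BJ)/def2-SVP, in the gas phase; for either member a barrier is the height above the reactant at its lowest located minimum; one set of geometries, from B3LYP-D3(BJ)/def2-SVP, serves both kinds of energy, and the harmonic frequencies come from there too; for the free energies every molecule counts as an ideal gas at 1 atm and 298.15 K.

For the 4-acetylphenyl member the barrier in electronic energy is 18.9 kcal/mol, for the (methoxycarbonyl)methyl member it is 14.9 kcal/mol; the (methoxycarbonyl)methyl member's is the lower by 4.0 kcal/mol.

In free energy the calculation gives 18.9 kcal/mol for the 4-acetylphenyl member and 15.5 kcal/mol for the (methoxycarbonyl)methyl member, a gap of 3.4 kcal/mol with the (methoxycarbonyl)methyl member as the lower.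

Between electronic energy and free energy the two barriers move by 0.0 kcal/mol (the 4-acetylphenyl member) and +0.6 kcal/mol (the (methoxycarbonyl)methyl member); the gap, the (methoxycarbonyl)methyl member's barrier less the 4-acetylphenyl member's, goes from -4.0 kcal/mol to -3.4 kcal/mol: a move of 0.6 kcal/mol.

With 311 pairs of 235 reactions of this class counted, a gap moves by 0.4 kcal/mol in the median where a barrier moves by 0.6 kcal/mol (sizes alone), and by 0.7 kcal/mol or less in eight pairs of ten; among the 175 pairs with a called gap in electronic energy the order is the same in free energy for 148, the other way round for none and too close to call for 27; this pair is among those counted.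

When a further pair of the class is taken up, what the gap is in electronic energy serves as the estimate in free energy, and eight of ten stay within 0.7 kcal/mol of that; a barrier by itself moves by 0.6 kcal/mol in the median, more than a gap (0.4 kcal/mol) but less than twice as far; what is counted is what the change of the kind of energy does to a pair's gap, not the error of the harmonic treatment.

This pair's gap moves by 0.6 kcal/mol, within the allowance of 0.7 kcal/mol; and the order stands: the lower barrier is the (methoxycarbonyl)methyl member's in electronic energy and in free energy.

How often such an estimate holds was counted on some computed cases of the class; for further cases it may hold less often.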